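In `CS[C:5]([O:9][C@@H:3](CC(F)F)[CH2:4]C)=[S:6]>>C/[CH:4]=[CH:3]/CC(F)F.CS[C:5](=[O:9])[SH:6]` the bonds that have to be made and broken are H4-S6, which forms, and H4-C4 and C3-O9, which break. As drawn, from left to right, this step is a Chugaev elimination. Read from the left, the reactant `C[CH2:4][C@H:3](CC(F)F)[O:9][C:5](=[S:6])SC` has C3 bonded to O9, to C4 and to a difluoroethyl group. C4 holds a methyl group and H4. O9 joins C3 to C5, and C5 bears S6 by a double bond and a methylthio group by a single bond. Two products stand on the right. C4-C3 rises to a double bond in the alkene `C/[CH:4]=[CH:3]/CC(F)F`. O9-C5 rises to a double bond and C5-S6 drops to a single bond in `CS[C:5](=[O:9])[SH:6]`, where the former H4 is bonded to S6. At the saddle point the reacting atoms H4, C4, C3, O9, C5 and S6 form a ring of six atoms.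

The saddle point and the minima on both sides were optimised at B3LYP-D3(BJ)/def2-SVP. Every other level named here is a single point on those geometries. How high is the barrier at the level of the optimisation? What does each other level do to that number, and in which direction? And what separates the two sides of the equation at each level? Here the level is B3LYP-D3(BJ)/def2-SVP in the gas phase, energies are told in electronic energy and a barrier is measured from the reactant at its lowest located minimum, save where something else is named.

The shifts come before the barriers themselves, beginning with the two levels that share one basis set. Going from B3LYP-D3(BJ)/def2-SVP to B3LYP/6-31G(d)//B3LYP-D3(BJ)/def2-SVP, in electronic energy in the gas phase, moves the barrier, counted from the reactant at its lowest located minimum, by 0.9 kcal/mol: the two values count as about the same. The second level with that basis set comes next, and going from B3LYP-D3(BJ)/def2-SVP to B3LYP-D3(BJ)/6-31G(d)//B3LYP-D3(BJ)/def2-SVP, in electronic energy in the gas phase, moves the barrier, counted from the reactant at its lowest located minimum, by 0.8 kcal/mol: the two values count as about the same. Two levels remain, and these two share a basis set of their own. Going from B3LYP-D3(BJ)/def2-SVP to ωB97M-V/def2-TZVP//B3LYP-D3(BJ)/def2-SVP, in electronic energy in the gas phase, raises the barrier, counted from the reactant at its lowest located minimum, by 4.5 kcal/mol. For the last of them, going from B3LYP-D3(BJ)/def2-SVP to ωB97X-D/def2-TZVP//B3LYP-D3(BJ)/def2-SVP, in electronic energy in the gas phase, raises the barrier, counted from the reactant at its lowest located minimum, by 2.7 kcal/mol.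

The barriers now stand in that same order, opening with the reference. For the saddle point as optimised, the calculation gives the step a barrier of 36.6 kcal/mol above the reactant at its lowest located minimum, in electronic energy at B3LYP-D3(BJ)/def2-SVP in the gas phase. The first single point yields a barrier of 37.5 kcal/mol above the reactant at its lowest located minimum, in electronic energy at B3LYP/6-31G(d)//B3LYP-D3(BJ)/def2-SVP in the gas phase. The second single point yields a barrier of 37.4 kcal/mol above the reactant at its lowest located minimum, in electronic energy at B3LYP-D3(BJ)/6-31G(d)//B3LYP-D3(BJ)/def2-SVP in the gas phase. The third comes out with a barrier of 41.1 kcal/mol above the reactant at its lowest located minimum, in electronic energy at ωB97M-V/def2-TZVP//B3LYP-D3(BJ)/def2-SVP in the gas phase. The fourth leaves the step with a barrier of 39.3 kcal/mol above the reactant at its lowest located minimum, in electronic energy at ωB97X-D/def2-TZVP//B3LYP-D3(BJ)/def2-SVP in the gas phase.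

What remains is the energy between the two sides of the equation, taken in the same sequence. The reference entry is a reaction energy that comes to 15.3 kcal/mol between the separate, relaxed molecules of the two sides, in electronic energy at B3LYP-D3(BJ)/def2-SVP in the gas phase. The first single point has a reaction energy that comes to 10.4 kcal/mol between the separate, relaxed molecules of the two sides, in electronic energy at B3LYP/6-31G(d)//B3LYP-D3(BJ)/def2-SVP in the gas phase. The second has a reaction energy that comes to 18.0 kcal/mol between the separate, relaxed molecules of the two sides, in electronic energy at B3LYP-D3(BJ)/6-31G(d)//B3LYP-D3(BJ)/def2-SVP in the gas phase. The third has a reaction energy that comes to 11.2 kcal/mol between the separate, relaxed molecules of the two sides, in electronic energy at ωB97M-V/def2-TZVP//B3LYP-D3(BJ)/def2-SVP in the gas phase. The fourth has a reaction energy that comes to 9.2 kcal/mol between the separate, relaxed molecules of the two sides, in electronic energy at ωB97X-D/def2-TZVP//B3LYP-D3(BJ)/def2-SVP in the gas phase.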